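At the saddle point the reacting atoms form a ring of five atoms, and the labels in `CC(=O)/[CH:2]=[N+:3](/C)[O-:6].CC(C)O[CH:5]=[CH2:1]>>CC(=O)[C@H:2]1[N:3](C)[O:6][C@@H:5](OC(C)C)[CH2:1]1` name them: C1, C2, N3, O6 and C5. As drawn, from left to right, this step is a 1,3-dipolar cycloaddition of a nitrone to an alkene. In the first molecule, C2 carries the acetyl group, N3 carries a methyl group and the formal positive charge, and O6 carries the formal negative charge. In the second molecule, C5 bears the isopropoxy group and C1 is the methylene end of the alkene. Two bonds form, C2-C1 and O6-C5. C2-N3 drops to a single bond, and C1-C5 drops to a single bond. In the product, O6 links N3 to C5, and C1 links C5 to C2.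

The saddle point treated here is the exo one, with the isopropoxy group as the reference group, and the carbonyl group on C2 is s-trans. It was optimised at B3LYP-D3(BJ)/def2-SVP, as were the minima on both sides; every other level below is a single point on those structures. Three questions are open. How high does the saddle point stand above the separated molecules? How much energy lies between the two sides of the reaction? And by how much does the barrier differ from one level to another?

The level is B3LYP-D3(BJ)/def2-SVP in the gas phase, the energies are given in electronic energy and a barrier is counted from the separated molecules, unless something else is named. The step on these structures has a barrier that comes to 5.2 kcal/mol above the separated molecules, in electronic energy at B3LYP-D3(BJ)/def2-SVP in the gas phase. Across the whole reaction the calculation finds a reaction energy that comes to -32.6 kcal/mol between the separate, relaxed molecules of the two sides, in electronic energy at B3LYP-D3(BJ)/def2-SVP in the gas phase.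

The next single point assigns to the saddle point a barrier that comes to 12.2 kcal/mol above the separated molecules, in electronic energy at M06-2X/def2-TZVP//B3LYP-D3(BJ)/def2-SVP in the gas phase. For the two sides of the reaction it returns a reaction energy that comes to -35.1 kcal/mol between the separate, relaxed molecules of the two sides, in electronic energy at M06-2X/def2-TZVP//B3LYP-D3(BJ)/def2-SVP in the gas phase. Set against B3LYP-D3(BJ)/def2-SVP, M06-2X/def2-TZVP//B3LYP-D3(BJ)/def2-SVP raises the barrier, counted from the separated molecules, by 7.0 kcal/mol; both barriers are in electronic energy in the gas phase. The remaining single point assigns to the same saddle point a barrier that comes to 7.9 kcal/mol above the separated molecules, in electronic energy at ωB97X-D/def2-SVP//B3LYP-D3(BJ)/def2-SVP in the gas phase. Its figure for the two sides of the reaction is a reaction energy that comes to -40.1 kcal/mol between the separate, relaxed molecules of the two sides, in electronic energy at ωB97X-D/def2-SVP//B3LYP-D3(BJ)/def2-SVP in the gas phase. Set against B3LYP-D3(BJ)/def2-SVP, ωB97X-D/def2-SVP//B3LYP-D3(BJ)/def2-SVP raises the barrier, counted from the separated molecules, by 2.7 kcal/mol; both barriers are in electronic energy in the gas phase.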